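One bond has to form and two have to break in `C[CH2:4][C:1](=O)[CH:9]=[N+:2]=[N-:5]>>C[CH2:4][CH:9]=[C:1]=O.[N:2]#[N:5]`: C4-C9 forms, and C4-C1 and C9-N2 break. On the left stands a diazo ketone, `C[CH2:4][C:1](=O)[CH:9]=[N+:2]=[N-:5]`. Its ethyl group is attached through the methylene carbon C4 to the carbonyl carbon C1, and C1 is bonded to C9, which carries one hydrogen and the diazo unit. That unit is the chain C9, N2, N5, drawn with two double bonds, with a formal positive charge on N2 and a formal negative charge on N5. On the right stand the ketene `CCC=C=O` and a molecule of dinitrogen, `N#N`.

The ethyl group therefore changes its carbon: C4 is bonded to C1 on the left and to C9 on the right. The neighbours of C9 show the exchange: the hydrogen and C1 stay, N2 goes and C4 takes its place, so C9 has three neighbours on both sides. C1 gives up C4 and ends with two neighbours, C9 and the oxygen. The carbon-oxygen bond is drawn double on both sides, and C1-C9 rises to a double bond, so C1 carries two double bonds in the ketene. The carbon chain keeps its four atoms and changes its sequence: methyl carbon, C4, C1, C9 on the left; methyl carbon, C4, C9, C1 on the right. The nitrogens depart as one unit, N2 and N5 stay bonded to each other, and N2-N5 rises to a triple bond.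

All of this belongs to the same step, with one saddle point between the reactant and the products. The structures as drawn name the bonds that differ between the two ends; how these changes are spaced along the path is a separate question, left open here. How high does that saddle point stand above the reactant?

Energies are electronic, at B3LYP-D3(BJ)/def2-SVP; the barrier is counted from the minimum at the reactant end of the path; each number in a solvent rests on single points at the gas-phase geometries and is set against the gas phase; 0.5 kcal/mol or less counts as about the same. For this step the calculation finds a barrier of 44.5 kcal/mol in the gas phase. In acetonitrile the conductor-like model lowers the barrier by 0.8 kcal/mol and SMD leaves it unchanged to the tenth of a kcal/mol: the second counts as about the same as in the gas phase. In toluene the conductor-like model lowers the barrier by 0.5 kcal/mol and SMD raises it by 0.7 kcal/mol: the first counts as about the same as in the gas phase. Between the two solvents in the conductor-like model the barrier differs by 0.3 kcal/mol, which counts as about the same. Charges are IAO charges. The labelled atoms are the methylene carbon C4, the carbonyl carbon C1, the diazo carbon C9 and the nitrogens N2 and N5, and at them C4-C9 forms, C4-C1 and C9-N2 break, C1-C9 rises to a double bond and N2-N5 rises to a triple bond. Signs aside, the labelled atoms bear 0.36 e less charge at the transition state than at the reactant end of the path. In every 100 steps computed alike whose labelled atoms bear over 0.10 e less charge, signs aside, at the transition state, acetonitrile in the conductor-like model lowers the barrier in 31, raises it in 34 and leaves it about the same in 35: this step belongs to the 31 with the lower barrier; in SMD acetonitrile leaves this step's barrier about the same. On the same geometries the more reliable ωB97M-V/def2-TZVP gives this step a gas-phase barrier of 34.1 kcal/mol.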